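Question: how does the cyano group of `[N:7]#[C:9][C:5]#CC(N)=O` turn round to give `[C-]#[N+]C#CC(N)=O`, where along the path does the transition state lie, and how high is the barrier?

Start with the structures as drawn. C5 is one carbon of a carbon-carbon triple bond. The other carbon of that triple bond carries a primary amide group. On its free side C5 holds the cyano group through its carbon, C9, and C9 is triply bonded to the nitrogen N7. In the product the same two atoms are still joined to one another, but now N7 is attached to C5, N7 bears a formal positive charge and C9, at the end of the chain, a formal negative one. The labelled reaction is `NC(=O)C#[C:5][C:9]#[N:7]>>NC(=O)C#[C:5][N+:7]#[C-:9]`. Two bonds must change as drawn: C5-N7 forms and C5-C9 breaks. The three reacting atoms C5, C9 and N7 make up a ring of three atoms at the transition state.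

What would one expect from the structures alone? The forecaster pictured the two-atom unit as staying intact while it slides sideways across C5. It reasoned that the conjugated chain could spread out the partial charge separation of the bridged arrangement, so the barrier should be eased somewhat relative to a shift at a saturated carbon. It still expected a costly step, since the triple bond would have to tilt all the way and a carbon-carbon bond would be traded for a weaker carbon-nitrogen one. The forecaster thought that a bridging geometry would keep the transition state central. It expected C5-C9 to stretch as the pivot begins, before C5-N7 would shorten appreciably. The forecaster reasoned that the motion would be a single pivot over one saddle, with nothing like a plateau.

Now along the path. Two conventions are needed: the level is B3LYP-D3(BJ)/def2-SVP in the gas phase and the energies are given in electronic energy, unless something else is named; a barrier is counted from the minimum at the reactant end of the path. Also, the bond orders are of Wiberg's kind, in the IAO basis and the charges are IAO charges.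

Look at the distance from C5 to each end of the cyano group near the start of the stretch: at 4% of the stretch of the path in which the bonds change the electronic energy at B3LYP-D3(BJ)/def2-SVP in the gas phase is 52.2 kcal/mol above the minimum at the reactant end of the path, with C5-N7 at 2.05 Å (bond order 0.08), C5-C9 at 1.42 Å (1.09).

Where is the top? The calculation places it here: the transition state comes at 30% of the stretch of the path in which the bonds change. On the position, the blind forecast that the transition state would be central does not hold: judged by how far the bond changes have come, the transition state is early.

How high is it? The calculation gives a barrier of 65.9 kcal/mol in electronic energy above the minimum at the reactant end of the path at B3LYP-D3(BJ)/def2-SVP in the gas phase. A second level on the same geometries gives a barrier of 61.8 kcal/mol in electronic energy above the minimum at the reactant end of the path at ωB97M-V/def2-TZVP//B3LYP-D3(BJ)/def2-SVP in the gas phase. On the height, the blind forecast of 50.0 kcal/mol for the barrier in electronic energy above the minimum at the reactant end of the path at B3LYP-D3(BJ)/def2-SVP in the gas phase came out 15.9 kcal/mol too low.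

Beyond the saddle, look again at the same two distances from C5, and at the bond orders that go with them: at 51% of the stretch of the path in which the bonds change the electronic energy at B3LYP-D3(BJ)/def2-SVP in the gas phase is 62.6 kcal/mol above the minimum at the reactant end of the path, with C5-N7 at 1.46 Å (bond order 0.83), C5-C9 at 1.60 Å (0.64).

Do the two bonds change one after the other? The calculation locates the midpoint of each change: C5-N7 reaches half of its change at 38% of the stretch of the path in which the bonds change, and C5-C9 reaches half of its change at 53% of that stretch. On the sequence, the blind forecast that C5-C9 would change before C5-N7 along the path is one that the numbers lean against: they put C5-N7 ahead, though not by enough on every measure for a firm call.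

Finally, does the path pause anywhere between the two ends? On its shape, the forecast that the path would run in one stage holds: the path has a single stage.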